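`C[NH:8][CH:9]=O.N/[CH:2]=[CH:1]\O`

Two bonds have to be made and one has to be broken: C9-C2 forms, N8-C1 forms, and N8-C9 breaks. The first partner is `C[NH:8][CH:9]=O`, in which N8 carries a methyl group and a hydrogen and is joined to C9, the carbon with the doubly bonded oxygen. The second partner is `N/[CH:2]=[CH:1]\O`, in which C1 and C2 share a double bond, with a hydroxyl group on C1 and an amino group on C2.

What does the product look like? In `C[NH:8][C@H:1](O)[C@H:2](N)[CH:9]=O` the two ends of the old link have gone to different carbons: N8 sits on C1, which keeps its hydroxyl group, and C9 sits on C2, which keeps its amino group. C1-C2 drops to a single bond. The carbon chain runs from C1 through C2 to C9, and C9 still carries its doubly bonded oxygen.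

Where do these changes meet? At the saddle point, the reacting atoms N8, C9, C2 and C1 form a ring of four atoms. This saddle point and the minima on both sides were optimised at B3LYP-D3(BJ)/def2-SVP, and each other level named below is a single point on those geometries.

Two questions are open. How much does each change of level do to the barrier, and what is the barrier at each level? The level is B3LYP-D3(BJ)/def2-SVP in the gas phase and the energies are given in electronic energy, unless something else is named; a barrier is counted from the separated molecules.

The level of the geometries carries a dispersion term. What does that term do to the barrier? At B3LYP-D3(BJ)/def2-SVP, in electronic energy, the D3(BJ) dispersion term lowers the barrier, counted from the separated molecules, by 5.9 kcal/mol.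

What does a move to M06-2X/def2-TZVP do? In electronic energy in the gas phase, the change from B3LYP-D3(BJ)/def2-SVP to M06-2X/def2-TZVP//B3LYP-D3(BJ)/def2-SVP raises the barrier, counted from the separated molecules, by 7.2 kcal/mol.

And a move to ωB97M-V/def2-TZVP? In electronic energy in the gas phase, the change from B3LYP-D3(BJ)/def2-SVP to ωB97M-V/def2-TZVP//B3LYP-D3(BJ)/def2-SVP raises the barrier, counted from the separated molecules, by 4.9 kcal/mol.

That settles the shifts. How high, then, are the barriers themselves? The optimised saddle point has a 34.5 kcal/mol barrier in electronic energy above the separated molecules at B3LYP-D3(BJ)/def2-SVP in the gas phase. One single point comes to a 40.4 kcal/mol barrier in electronic energy above the separated molecules at B3LYP/def2-SVP//B3LYP-D3(BJ)/def2-SVP in the gas phase. A second has a 41.7 kcal/mol barrier in electronic energy above the separated molecules at M06-2X/def2-TZVP//B3LYP-D3(BJ)/def2-SVP in the gas phase. The remaining one comes to a 39.4 kcal/mol barrier in electronic energy above the separated molecules at ωB97M-V/def2-TZVP//B3LYP-D3(BJ)/def2-SVP in the gas phase.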